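`Fc1ccccc1[CH2:4][OH:7].FC[CH:5]=[O:1]`

C4 carries a fluorinated benzene ring, the oxygen O7 with its hydrogen H7, and the hydrogen H4. C5 sits in the partner molecule, where it bears a fluoromethyl group and a double bond to O1.

What moves between these two centres? The reaction as drawn is `Fc1ccccc1[CH2:4][OH:7].FC[CH:5]=[O:1]>>Fc1ccccc1[CH:4]=[O:7].FC[CH2:5][OH:1]`. H4-C4 and O7-H7 break, while H4-C5 and H7-O1 form. C4-O7 rises to a double bond, and C5-O1 drops to a single bond. The step drawn here, read from left to right, is an uncatalysed transfer of two hydrogens from an alcohol to a carbonyl group.

Which way should the step run? The forecaster reasoned that conjugation with the ring would stabilise the new carbonyl group on C4. It thought that the fluoromethyl group would leave the carbonyl group on C5 less stable. The forecaster concluded that the step should run downhill.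

What should the passage cost? The forecaster expected the step to be costly because the hydride would have to leave a carbon activated by neither metal nor base. It reasoned that the proton transfer would have to stay synchronized with that hydride.

How high is the saddle point, then? What follows is electronic energy at ωB97M-V/def2-TZVP on geometries from B3LYP-D3(BJ)/def2-SVP in the gas phase, with each barrier counted from the separated molecules, wherever nothing else is named. The calculation arrives at a 25.2 kcal/mol barrier above the separated molecules, in electronic energy at ωB97M-V/def2-TZVP//B3LYP-D3(BJ)/def2-SVP in the gas phase. As for the height of this climb, the blind forecast of 34.0 kcal/mol for the barrier in electronic energy above the separated molecules at ωB97M-V/def2-TZVP//B3LYP-D3(BJ)/def2-SVP in the gas phase was 8.8 kcal/mol too high.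

Does the kind of energy matter? Vibrational terms enter next, and the saddle point stands at a 22.9 kcal/mol barrier above the separated molecules, in electronic energy with zero-point energy at ωB97M-V/def2-TZVP//B3LYP-D3(BJ)/def2-SVP in the gas phase. Enthalpy brings a 22.1 kcal/mol barrier above the separated molecules, in enthalpy at ωB97M-V/def2-TZVP//B3LYP-D3(BJ)/def2-SVP in the gas phase. The free energy gives a 35.0 kcal/mol barrier above the separated molecules, in free energy (harmonic, 1 atm) at ωB97M-V/def2-TZVP//B3LYP-D3(BJ)/def2-SVP in the gas phase. Treating the soft vibrations separately yields a 36.1 kcal/mol barrier above the separated molecules, in free energy (low modes after Grimme, 1 atm) at ωB97M-V/def2-TZVP//B3LYP-D3(BJ)/def2-SVP in the gas phase.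

The standard state of a free energy for dissolved molecules is the reference concentration at which every species is taken to stand, a molar concentration in place of a pressure. On that footing the climb comes out as a 33.1 kcal/mol barrier above the separated molecules, in free energy (harmonic, 1 M) at ωB97M-V/def2-TZVP//B3LYP-D3(BJ)/def2-SVP in the gas phase. The softer treatment of the vibrations then yields a 34.2 kcal/mol barrier above the separated molecules, in free energy (low modes after Grimme, 1 M) at ωB97M-V/def2-TZVP//B3LYP-D3(BJ)/def2-SVP in the gas phase.

Where does the count begin? The two partners can meet as a complex, and that offers a second zero. From there the calculation reaches a 31.6 kcal/mol barrier above the complex of the two partners, in electronic energy at ωB97M-V/def2-TZVP//B3LYP-D3(BJ)/def2-SVP in the gas phase. The same start gives a 26.9 kcal/mol barrier above the complex of the two partners, in enthalpy at ωB97M-V/def2-TZVP//B3LYP-D3(BJ)/def2-SVP in the gas phase. It also gives a 30.8 kcal/mol barrier above the complex of the two partners, in free energy (harmonic, 1 M) at ωB97M-V/def2-TZVP//B3LYP-D3(BJ)/def2-SVP in the gas phase.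

Where does the step lead? The smaller basis finds a -7.7 kcal/mol reaction energy between the minima at the two ends of the path, in electronic energy at B3LYP-D3(BJ)/def2-SVP in the gas phase. The path ends with a -5.0 kcal/mol reaction energy between the minima at the two ends of the path, in electronic energy at ωB97M-V/def2-TZVP//B3LYP-D3(BJ)/def2-SVP in the gas phase. The two sides show a -6.0 kcal/mol reaction energy between the separate, relaxed molecules of the two sides, in electronic energy at ωB97M-V/def2-TZVP//B3LYP-D3(BJ)/def2-SVP in the gas phase. The blind forecast of -5.0 kcal/mol for the reaction energy in electronic energy between the separate, relaxed molecules of the two sides at ωB97M-V/def2-TZVP//B3LYP-D3(BJ)/def2-SVP in the gas phase was 1.0 kcal/mol too high, which counts as a hit.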